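Here is today's case, with the reacting atoms labelled: `CCC(=O)[C:4]1=[C:3](OC)[CH2:2][N:8]=[N:1][CH2:5]1>>CCC(=O)[C:4]([C:3](OC)=[CH2:2])=[CH2:5].[N:8]#[N:1]`.

The forecaster's first thought on seeing these structures was that a triple-bonded nitrogen molecule and a conjugated diene would make a very large driving force. It reasoned that the step should be strongly exothermic.

As drawn, from left to right, this step is a retro-Diels-Alder loss of dinitrogen from a 3,6-dihydropyridazine to a diene.

Now read the drawing with me, and do it atom by atom. What do you see on the left? You see a ring of six atoms, running C2, N8, N1, C5, C4, C3 and back to C2. C2 and C5 are the two methylene carbons, and each of them is bonded to one nitrogen. N1 and N8 share a double bond, and so do C3 and C4. C3 carries a methoxy group and C4 carries a propanoyl group. What do you see on the right? There is an open chain with methylene ends at C2 and C5, and the two substituents stay where they were. Beside it stands dinitrogen. So C2-N8 and C5-N1 break, C2-C3 and C4-C5 rise to double bonds, N1-N8 rises to a triple bond, and C3-C4 drops to a single bond.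

Back to the forecaster, who had only this drawing to go on. The forecaster pictured the two carbon-nitrogen bonds breaking in one concerted event. It concluded that a concerted and very exothermic step should have an early transition state. It expected only moderate stretching of both bonds at that point. The forecaster assumed that a symmetric breaking pattern would stretch them almost equally. It also expected slightly more stretch in C2-N8, next to the methoxy-bearing C3. And the height of the barrier? The forecaster reasoned that a methoxy donor on C3 and a ketone acceptor on C4 should form a push-pull pair. It judged that this pair should trim the barrier a little, since the breaking bonds would be one atom removed from those groups.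

Now leave the forecast and turn to the calculation. How much energy are we dealing with, and how high is the climb? Barriers are counted from the reactant at its lowest located minimum; unless something else is named they are given in enthalpy, in the gas phase, at M06-2X/def2-TZVP//B3LYP-D3(BJ)/def2-SVP. For the two sides of the equation, the calculation arrives at a reaction energy in enthalpy between the separate, relaxed molecules of the two sides at M06-2X/def2-TZVP//B3LYP-D3(BJ)/def2-SVP in the gas phase that comes to -39.2 kcal/mol. The climb itself comes out as a barrier of 12.1 kcal/mol in enthalpy above the reactant at its lowest located minimum at M06-2X/def2-TZVP//B3LYP-D3(BJ)/def2-SVP in the gas phase. The blind forecast of 31.0 kcal/mol for the barrier in enthalpy above the reactant at its lowest located minimum at M06-2X/def2-TZVP//B3LYP-D3(BJ)/def2-SVP in the gas phase lies 18.9 kcal/mol over the calculated value.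

What does the motion over the top look like? The optimised structure has a single imaginary frequency of 429i cm-1. Of the stretching of the two breaking bonds in the imaginary mode, C2-N8 makes up 50%, and of the stretching of the two breaking bonds in the imaginary mode, C5-N1 makes up 50%.

Now you can ask about the lengths, one bond at a time. The path takes this bond from C2-N8 at 1.51 Å at the reactant end of the path to C2-N8 at 2.01 Å at the transition state. The forecast of 2.05 Å for C2-N8 is 0.04 Å longer than the calculated value and counts as a hit. Its partner runs from C5-N1 at 1.49 Å at the reactant end of the path to C5-N1 at 1.69 Å at the transition state. The forecast of 2.00 Å for C5-N1 is 0.31 Å longer than the calculated value. Put the two side by side: C2-N8 at the transition state, 2.01 Å, is longer than C5-N1, 1.69 Å. By these lengths, the two bonds are stretched less equally than the forecaster expected.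

Lengths are one measure, and electrons give you another. Bond orders are Wiberg bond orders in the IAO basis and charges are IAO charges, at B3LYP-D3(BJ)/def2-SVP. In the ring that is opening, you find C2-N8 with a bond order of 0.49 at the transition state and C5-N1 with a bond order of 0.68. The carbon chain shows C2-C3 with a bond order of 1.31, C4-C5 with a bond order of 1.19 and C3-C4 with a bond order of 1.39. The departing nitrogen pair has N1-N8 with a bond order of 2.37.

What about the charges on the atoms of the two breaking bonds? At the first methylene carbon, the path runs from a charge of -0.22 e on C2 at the reactant end of the path to a charge of -0.31 e on C2 at the transition state. At the other one, it runs from a charge of -0.18 e on C5 at the reactant end of the path to a charge of -0.17 e on C5 at the transition state. The nitrogens go from a charge of -0.08 e on N1 at the reactant end of the path to a charge of -0.03 e on N1 at the transition state, and from a charge of -0.10 e on N8 at the reactant end of the path to a charge of -0.05 e on N8 at the transition state.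

So how far along the path is this saddle point? C2-N8 has made 49% of its change in bond order, and C5-N1 has made 29% of its change in bond order. The two breaking bonds have made 39% of their change in bond order on average. The blind forecast that the transition state would be early holds: this is an early transition state.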